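`C[Se@@:5]([CH2:4][C:7](c1ccncc1)=[CH2:1])=[O:9]>>C[Se:5][O:9][CH2:1][C:7](c1ccncc1)=[CH2:4]`

`C[Si](C)(C)[C:7](=[CH2:1])[CH2:4][Se@@:5](C)=[O:9]>>C[Si](C)(C)[C:7]([CH2:1][O:9][Se:5]C)=[CH2:4]`

One class holds both reactions shown: taken from left to right as drawn, either one is a [2,3]-sigmatropic rearrangement of an allylic sulfoxide or selenoxide (the Mislow-Evans type).

One group separates the two structures: the 4-pyridyl member has a 4-pyridyl ring on C7, and the trimethylsilyl member has a trimethylsilyl group there. On the left-hand side of each reaction stands an allylic selenoxide. Its terminal methylene C1 is double-bonded to C7, C7 is joined to the methylene C4, and C4 carries Se5, which bears a methyl group and is double-bonded to O9. On the right-hand side stands one molecule again, with the chain Se5-O9-C1-C7 and C4 as the terminal methylene. The right-hand side has the new bond C1-O9, and C4-Se5 is gone. In both reactions C7-C4 rises to a double bond, C1-C7 drops to a single bond, and Se5-O9 drops to a single bond. The changed group stands on C7 on both sides, attached through a ring carbon in the 4-pyridyl member and through silicon in the trimethylsilyl member. C7 is itself an atom whose bonds change, and it is bonded to C1 and C4, the two carbons that carry the new bond to oxygen and the lost bond to selenium.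

For both members the reaction energy is taken between the reactant and the product, each at its lowest located minimum, right-hand side less left-hand side; the level B3LYP-D3(BJ)/def2-SVP and the gas phase are common to the four reaction energies; which member has the lower, that is the more negative, reaction energy is said only for differences above 1.0 kcal/mol; reactants and products keep the structures optimised at B3LYP-D3(BJ)/def2-SVP, where their harmonic frequencies are computed as well; the conditions behind a free energy are an ideal gas at 1 atm for each molecule, and 298.15 K.

The 4-pyridyl member's reaction energy in electronic energy amounts to -18.1 kcal/mol, the trimethylsilyl member's to -15.0 kcal/mol; the difference comes to 3.1 kcal/mol, and the lower value belongs to the 4-pyridyl member.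

In free energy the reaction energy of the 4-pyridyl member is -17.5 kcal/mol and that of the trimethylsilyl member -15.5 kcal/mol: the 4-pyridyl member is lower in reaction energy by 2.0 kcal/mol.

Subtracting the 4-pyridyl member's reaction energy from the trimethylsilyl member's gives the energy of a formal exchange: the trimethylsilyl member's reaction forwards, the 4-pyridyl member's backwards.

On going from electronic energy to free energy the reaction energy of the 4-pyridyl member shifts by +0.6 kcal/mol, the one of the trimethylsilyl member by -0.5 kcal/mol: the difference goes from +3.1 kcal/mol to +2.0 kcal/mol, a change of 1.1 kcal/mol.

For this class the count runs over 66 pairs, which draw on 59 reactions: the median shift of a reaction energy is 0.5 kcal/mol in size, the median change of a difference 0.5 kcal/mol; eight in ten differences change by 0.9 kcal/mol or less; ranking is possible in electronic energy for 39 pairs: in free energy the ranking comes out the same in 33, opposite in none, too close to call in 6; this pair is one of the pairs counted for the class.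

On a further pair from this class, no correction is applied: the difference in electronic energy is taken over in free energy, and eight times out of ten that misses by 0.9 kcal/mol or less; of the 39 ranked pairs the ranking survives in 33; in this class one reaction energy alone shifts no more than a difference changes: 0.5 kcal/mol against 0.5 kcal/mol in the median; the accuracy of the harmonic treatment is not what these counts test.

Held against that rule, this pair's difference changes by 1.1 kcal/mol, outside the rule's 0.9 kcal/mol; and the 4-pyridyl member keeps the lower reaction energy from electronic energy to free energy.

How often such an estimate holds was counted on some computed cases of the class; for further cases it may hold less often.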